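The groups on and next to the reacting atoms can be read off the reaction as drawn: `C/[N+:8]([CH2-:7])=[CH:5]\C#N.CO[C:3](C)=[CH2:2]>>CO[C@@:3]1(C)[CH2:7][N:8](C)[C@H:5](C#N)[CH2:2]1`. The step drawn here, read from left to right, is a 1,3-dipolar cycloaddition of an azomethine ylide to an alkene. The ylide `[CH2-:7]/[N+:8](C)=[CH:5]/C#N` is an open chain of three reacting atoms, C7, N8 and C5. N8, at its centre, carries a methyl group and a formal positive charge. C7, at one end, is a methylene carbon with a formal negative charge and bears no group beyond its two hydrogens. C5, at the other end, is joined to N8 by the drawn double bond and bears one hydrogen and a cyano group. The alkene `[CH2:2]=[C:3](C)OC` is also open-chain. Its terminal carbon C2 is a methylene with no substituent, while C3 bears a methoxy group and a methyl group. The labels pair the ends of the two molecules crosswise to the substituents: the cyano-bearing carbon C5 meets the methylene C2, and the methylene C7 meets the substituted carbon C3. The new bonds are C5-C2 and C7-C3, and C2-C3 and C5-N8 each drop to a single bond. The product `CO[C@:3]1(C)[CH2:2][C@@H:5](C#N)[N:8](C)[CH2:7]1` is a five-membered ring of C3, C7, N8, C5 and C2, with no formal charge left on N8 or C7. C3 now bears the methoxy and methyl groups beside its two ring bonds, C5 bears the cyano group and one hydrogen, and N8 keeps its methyl group. C3 and C5 are drawn as stereocentres. Counted from the separated molecules: electronic energies, gas phase, geometries from B3LYP-D3(BJ)/def2-SVP throughout. From B3LYP-D3(BJ)/def2-SVP to ωB97M-V/def2-TZVP this step's barrier goes from 7.5 kcal/mol to 10.7 kcal/mol: by +3.2 kcal/mol. Over 61 steps of the class, computed alike, that change has a median of +3.5 kcal/mol; its middle eight tenths run from +2.9 kcal/mol to +4.7 kcal/mol: this step lies inside that span. For a next step of this class computed alike: add the class's median to the barrier at B3LYP-D3(BJ)/def2-SVP and allow for 1.2 kcal/mol: in eight of ten or more of these steps the sum lay that near the barrier at ωB97M-V/def2-TZVP. For this step too the sum came within the allowance: 11.0 kcal/mol, 0.3 kcal/mol from its barrier at ωB97M-V/def2-TZVP; without the median added the miss is 3.2 kcal/mol; this step is one of the 61 steps counted.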